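Student: What is each reacting atom bonded to at the start of this step, and what is it bonded to at the end?

Tutor: Begin with the groups at the reacting atoms in `C=C/[CH:1]=[N+:5](\C)[CH2-:2].N#CC[CH:9]=[CH2:6]>>C=C[C@@H:1]1[N:5](C)[CH2:2][CH2:6][C@H:9]1CC#N`. C1 carries a vinyl group and one hydrogen, N5 a methyl group, C2 two hydrogens, C9 a cyanomethyl group and one hydrogen, and C6 two hydrogens. The step drawn here, read from left to right, is a 1,3-dipolar cycloaddition of an azomethine ylide to an alkene. Two molecules stand on the left. The ylide is an open chain in which C1 is double-bonded to N5 and N5 is singly bonded to C2; N5 bears a formal positive charge and C2 a formal negative charge. The alkene is a nitrile whose double bond joins C9 to the methylene end C6. One molecule stands on the right, `C=C[C@H:1]1[C@H:9](CC#N)[CH2:6][CH2:2][N:5]1C`, a neutral five-membered ring of four carbons and one nitrogen. Two bonds form, C1-C9 and C2-C6. C1-N5 drops to a single bond, and C9-C6 drops to a single bond. The formal charges on N5 and C2 are gone from the product, where N5 has three single bonds. C1 and C9 are neighbouring stereocentres in the drawn product.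

Reaction energies are differences between the separate, relaxed molecules of the two sides; the energies are electronic, in the gas phase; both levels are run on one set of geometries, from B3LYP-D3(BJ)/def2-SVP. The reaction energy of this step is -63.6 kcal/mol at B3LYP-D3(BJ)/def2-SVP, -57.1 kcal/mol at B3LYP-D3(BJ)/def2-TZVP; the shift is +6.5 kcal/mol. In this class, with 449 steps counted, the shift has its median at +6.7 kcal/mol; +5.9 kcal/mol to +8.0 kcal/mol holds eight of ten; among those counted, this step lies inside that span. For a further step of this class, add 6.7 kcal/mol to the value at B3LYP-D3(BJ)/def2-SVP, and the result estimates its reaction energy at B3LYP-D3(BJ)/def2-TZVP, with a margin of 1.3 kcal/mol, that span's farthest reach from its median; the margin is on the shift between the two levels alone, not on how accurate either level is. For this step the rule yields -63.6 kcal/mol plus 6.7 kcal/mol, that is -56.9 kcal/mol; the value computed at B3LYP-D3(BJ)/def2-TZVP is -57.1 kcal/mol, a gap of 0.2 kcal/mol, inside the margin. This step's reaction energy is better taken from ωB97M-V/def2-TZVP, which on the same geometries gives -72.2 kcal/mol.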